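`CS[C:1]1=[CH:10][C@H:4]2[CH:9]=[CH:3][C@:7]1(C)[O:2][C:5]2=O>>CS[c:1]1[c:7](C)[cH:3][cH:9][cH:4][cH:10]1.O=[C:5]=[O:2]`

`C[C@@:7]12[CH:3]=[CH:9][C@@H:4]([C:5](=O)[O:2]1)[CH:10]=[C:1]2C(F)(F)F>>C[c:7]1[cH:3][cH:9][cH:4][cH:10][c:1]1C(F)(F)F.O=[C:5]=[O:2]`

Read from left to right, both reactions drawn here are of one class: each is a retro-Diels-Alder loss of carbon dioxide from the bicyclic adduct of a 2-pyrone and an alkyne.

What stays the same in the methylthio member and the trifluoromethyl member is the bicyclic skeleton. Two bridgehead carbons, C4 and C7, are tied by three bridges: C10 and C1 with a double bond between them, C9 and C3 with a double bond between them, and a lactone bridge made of the carbonyl carbon C5 and the ring oxygen O2. C5 is bonded to C4, and O2 to C7. C4 bears a hydrogen, C7 a methyl group. In each reaction two bonds break, C4-C5 and C7-O2, and no new bond forms between separate atoms. The lactone bridge comes away whole as carbon dioxide, and the remaining carbons, C1, C10, C4, C9, C3 and C7, make up a benzene ring. The one change is the group on C1: a methylthio group in the methylthio member, a trifluoromethyl group in the trifluoromethyl member. C1 is an alkene carbon bonded directly to C7, so the group sits next to a carbon whose bond breaks, and no drawn bond to C1 itself breaks. The ring product is a toluene carrying that group on the carbon beside the methyl-bearing C7.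

No lower barrier is named where the two lie within 1.0 kcal/mol; for either member a barrier is the height above the reactant at its lowest located minimum; all barriers here come from one level, B3LYP-D3(BJ)/def2-SVP, in the gas phase; the geometries come from B3LYP-D3(BJ)/def2-SVP for both kinds of energy, the harmonic frequencies from the same level; a zero-point-corrected energy holds the electronic energy and the zero-point energy of the harmonic vibrations.

In electronic energy, the methylthio member has a barrier of 14.0 kcal/mol and the trifluoromethyl member one of 12.5 kcal/mol: the two lie 1.5 kcal/mol apart, and the trifluoromethyl member has the lower barrier.

The barriers in the zero-point-corrected energy are 12.3 kcal/mol for the methylthio member and 10.8 kcal/mol for the trifluoromethyl member; the gap is 1.5 kcal/mol, and the lower barrier is the trifluoromethyl member's.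

The methylthio member's barrier moves by -1.7 kcal/mol from electronic energy to the zero-point-corrected energy, the trifluoromethyl member's by -1.7 kcal/mol; the gap, the trifluoromethyl member's barrier less the methylthio member's, stays at -1.5 kcal/mol: unchanged to the tenth.

With 329 pairs of 247 reactions of this class counted, a barrier's move has a median size of 1.7 kcal/mol, a gap's move one of 0.1 kcal/mol, and eight of ten gaps move by no more than 0.2 kcal/mol; of the 129 pairs whose gap is called in electronic energy, the order in the zero-point-corrected energy is the same in 123, the reverse in none and too close to call in 6; this pair is one of those counted.

For a further pair of this class, the gap in the zero-point-corrected energy is usually found within 0.2 kcal/mol of the gap in electronic energy; a barrier by itself moves by 1.7 kcal/mol in the median, at least twice as far as a gap (0.1 kcal/mol); these numbers leave aside how near the harmonic treatment comes to the truth.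

This pair's gap moves by 0.0 kcal/mol, within the allowance of 0.2 kcal/mol; the pair's order holds: the trifluoromethyl member has the lower barrier in electronic energy and in the zero-point-corrected energy.

How often such an estimate holds was counted on some computed cases of the class; for further cases it may hold less often.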